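`C/[CH:2]=[CH:4]\[CH:1]=[CH2:6].C/[CH:8]=[CH:3]/C=O`

Student: If a paper quotes a barrier for this cycloaddition, how high is it, and what do other levels give for the same saddle point?

Tutor: Look at the ring of atoms in which the bonds change. At the saddle point the reacting atoms C6, C1, C4, C2, C8 and C3 form a ring of six atoms. Four of them belong to the diene `C/[CH:2]=[CH:4]\[CH:1]=[CH2:6]`, which reacts in its s-cis shape, and two belong to the aldehyde `C/[CH:8]=[CH:3]/C=O`. The approach is endo. Read the product `C[C@@H:2]1[CH:4]=[CH:1][CH2:6][C@@H:3](C=O)[C@@H:8]1C` against the two reactants. C6-C3 forms and C2-C8 forms, and these are the two new bonds. In the diene, C6-C1 drops to a single bond and C4-C2 drops to a single bond, while C1-C4 rises to a double bond. In the aldehyde partner, C3-C8 drops to a single bond. The aldehyde group stays on C3, and one methyl group each stays on C2 and on C8.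

The saddle point and the minima on both sides were optimised at B3LYP-D3(BJ)/def2-SVP, and each of the other levels is a single point on those geometries. Two things are open. How high does the saddle point lie above the two reactants at the geometry's own level? What do the other two levels give for the same climb?

A word on conventions comes before any energy: what follows is electronic energy at B3LYP-D3(BJ)/def2-SVP in the gas phase wherever nothing else is named, with each barrier counted from the separated molecules. For the climb at the geometry's own level the calculation finds an 18.9 kcal/mol barrier in electronic energy above the separated molecules at B3LYP-D3(BJ)/def2-SVP in the gas phase. The next level in line yields a 17.3 kcal/mol barrier in electronic energy above the separated molecules at PBE0-D3(BJ)/def2-SVP//B3LYP-D3(BJ)/def2-SVP in the gas phase. The third level comes out with a 22.5 kcal/mol barrier in electronic energy above the separated molecules at ωB97X-D/def2-SVP//B3LYP-D3(BJ)/def2-SVP in the gas phase.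

The reaction energies get a paragraph of their own. The geometry's own level has a reaction energy of -38.6 kcal/mol in electronic energy between the separate, relaxed molecules of the two sides at B3LYP-D3(BJ)/def2-SVP in the gas phase. Then comes a reaction energy of -48.6 kcal/mol in electronic energy between the separate, relaxed molecules of the two sides at PBE0-D3(BJ)/def2-SVP//B3LYP-D3(BJ)/def2-SVP in the gas phase. The third value is a reaction energy of -47.2 kcal/mol in electronic energy between the separate, relaxed molecules of the two sides at ωB97X-D/def2-SVP//B3LYP-D3(BJ)/def2-SVP in the gas phase.

Now the shifts of the barrier, in the same order of levels. Set against B3LYP-D3(BJ)/def2-SVP, PBE0-D3(BJ)/def2-SVP//B3LYP-D3(BJ)/def2-SVP lowers the barrier, counted from the separated molecules, by 1.6 kcal/mol, both in electronic energy in the gas phase. Set against B3LYP-D3(BJ)/def2-SVP, ωB97X-D/def2-SVP//B3LYP-D3(BJ)/def2-SVP raises the barrier, counted from the separated molecules, by 3.6 kcal/mol, both in electronic energy in the gas phase. Outside that comparison, ωB97M-V/def2-TZVP, which benchmarks usually find more accurate, gives this step a barrier of 25.3 kcal/mol and a reaction energy of -41.0 kcal/mol on the same geometries.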